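The groups on the reacting atoms can be read from the reaction as drawn, `[CH:4]#[N+:7][NH-:2].C/[CH:3]=[CH:5]\C#N>>C[C@@H:3]1[NH:2][N:7]=[CH:4][C@@H:5]1C#N`: each end of the three-atom chain carries one hydrogen, and the two alkene carbons carry a methyl group and a cyano group. As drawn, from left to right, this step is a 1,3-dipolar cycloaddition of a nitrile imine to an alkene. The nitrile imine `[CH:4]#[N+:7][NH-:2]` is a chain of three heavy atoms. C4 is triply bonded to N7, N7 carries the formal positive charge and is singly bonded to N2, and N2 carries the formal negative charge. Apart from its one hydrogen, neither C4 nor N2 has a substituent. The alkene `C/[CH:3]=[CH:5]\C#N` has its double bond between C3 and C5. C3 bears a hydrogen and the methyl group; C5 bears a hydrogen and the cyano group, whose own carbon takes no part in the bond changes. As drawn, the methyl and cyano groups lie on the same side of the C5-C3 double bond. Two bonds form in this step. C4-C5 forms between the carbon end of the nitrile imine and the alkene carbon that holds the cyano group. N2-C3 forms between the nitrogen end and the alkene carbon that holds the methyl group. C4-N7 drops to a double bond, and C5-C3 drops to a single bond. The product `C[C@@H:3]1[NH:2][N:7]=[CH:4][C@@H:5]1C#N` has a new ring of five atoms, closed by the two new bonds, and carries no formal charges. In this ring N2 bears its hydrogen, C4 bears its hydrogen, and C3 and C5 are now stereocentres. Electronic energies in the gas phase, barriers from the separated molecules; both levels on geometries from B3LYP-D3(BJ)/def2-SVP. Between B3LYP-D3(BJ)/def2-SVP and B3LYP-D3(BJ)/def2-TZVP this step's barrier moves by +2.4 kcal/mol: from 4.0 kcal/mol to 6.4 kcal/mol. Among the 173 steps of its class computed alike the median move is +2.6 kcal/mol; between +2.1 kcal/mol and +3.9 kcal/mol lie eight of ten: this step lies inside that span. In eight of ten or more of these steps the class's median, added to the barrier at B3LYP-D3(BJ)/def2-SVP, gave the barrier at B3LYP-D3(BJ)/def2-TZVP to within 1.3 kcal/mol: on a next step of the class computed alike allow for that much. For this step the sum is 6.6 kcal/mol and the barrier at B3LYP-D3(BJ)/def2-TZVP 6.4 kcal/mol: 0.2 kcal/mol apart, within the allowance.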